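On seeing `C[N:3]([C:1](N)=O)[C:6](=O)[C@@H:5](C)O>>C[N:3]=[C:6]=O.C[C@@H:5](O)[C:1](N)=O`, the forecaster thought of a fragmentation with a group on the move. What does the drawing itself settle? In the reactant N3 carries a methyl group, the carbamoyl carbon C1 and the acyl carbon C6, and C6 is joined to C5, the carbon with the hydroxyl group. Two bonds break, N3-C1 and C5-C6; one forms, C5-C1; and N3-C6 rises to a double bond in methyl isocyanate. The carbamoyl group passes from N3 to C5, and the reacting atoms form a ring of four atoms at the transition state.

What would such a shift cost? The forecaster reasoned that the migrating carbon should have to bridge two centres at once. It argued that the nitrogen lone pair of the reactant would be partly lost, and that the isocyanate would be only weakly developed at the saddle point. It expected the breaking of a strong carbon-carbon bond to add to the barrier. The forecaster expected C5-C1 to remain a partial bond at the saddle point, since the migrating group should be only partly attached to its new partner. C5-C6 should be stretched there. The forecaster reasoned that breaking and forming would balance, and that the isocyanate would be only part formed; it judged that the transition state would be central.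

Four things must now be known: the height, two distances and the position of the saddle point. Energies need a stated footing, and here energies are given in electronic energy at ωB97M-V/def2-TZVP//B3LYP-D3(BJ)/def2-SVP in the gas phase, unless something else is named, and a barrier is counted from the minimum at the reactant end of the path. What separates the two ends of the path? The calculation has a 6.9 kcal/mol reaction energy in electronic energy between the minima at the two ends of the path at ωB97M-V/def2-TZVP//B3LYP-D3(BJ)/def2-SVP in the gas phase. How high is the saddle point, and does the answer hang on one functional? The barrier in electronic energy above the minimum at the reactant end of the path in the gas phase, always with the saddle point and the minima on both sides as optimised at B3LYP-D3(BJ)/def2-SVP, comes to 97.4 kcal/mol at B3LYP-D3(BJ)/def2-SVP, 96.5 kcal/mol at M06-2X/def2-TZVP and 96.4 kcal/mol at ωB97M-V/def2-TZVP. The blind forecast of 60.0 kcal/mol for the barrier in electronic energy above the minimum at the reactant end of the path at ωB97M-V/def2-TZVP//B3LYP-D3(BJ)/def2-SVP in the gas phase was 36.4 kcal/mol too low.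

How long is the new bond C5-C1 at the saddle point? The product end of the path has a C5-C1 distance of 1.54 Å at the product end of the path, and the saddle point has a C5-C1 distance of 1.93 Å at the transition state. The forecast of 2.10 Å for C5-C1 was 0.17 Å too long. And the bond being lost? The reactant end has a C5-C6 distance of 1.54 Å at the reactant end of the path, and the saddle point has a C5-C6 distance of 2.24 Å at the transition state. The forecast of 2.00 Å for C5-C6 was 0.24 Å too short. Set side by side, C5-C6 at the transition state, 2.24 Å, is longer than C5-C1, 1.93 Å. What of N3-C1? Its course runs from an N3-C1 distance of 1.43 Å at the reactant end of the path to an N3-C1 distance of 1.61 Å at the transition state.

How far has each bond come? Distances between different pairs of atoms need a common measure, and here the charges are IAO charges and the bond orders are of Wiberg's kind, in the IAO basis, at B3LYP-D3(BJ)/def2-SVP. At the saddle point the calculation finds a bond order of 0.48 for C5-C1 at the transition state, a bond order of 0.23 for C5-C6 and a bond order of 0.64 for N3-C1. Beside them stands a bond order of 1.51 for N3-C6. Does charge shift at the two carbons of the bond being lost? The reactant end has C5 with a charge of 0.06 e at the reactant end of the path, and the saddle point has C5 with a charge of -0.05 e at the transition state. For the acyl carbon, the reactant end has C6 with a charge of 0.41 e at the reactant end of the path, and the saddle point has C6 with a charge of 0.53 e at the transition state.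

Bond by bond, C5-C1 has covered 52% of the way to its product bond order. C5-C6 has covered 75% of the way to its product bond order, while N3-C1 has covered 37% of the way to its product bond order. At the transition state, C5-C6 is further along than N3-C1, and at the transition state, N3-C1 is less advanced than C5-C1. Do the bonds change in one movement or in parts? Along the path the bonds change in one stage, and along the path C5-C6 changes before N3-C1. Where does the saddle point stand as a whole? The three forming and breaking bonds have made 55% of their change in bond order on average at the transition state, with a synchronicity of 0.81 at the transition state. The blind forecast that the transition state would be central holds: the saddle point is central.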